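Only methyl groups and hydrogens sit on the reacting atoms of the two starting molecules in this reaction: `C/[N:5]=[CH:7]\C.C[CH2:6][CH3:2]>>C[CH:6]=[CH2:2].C[NH:5][CH2:7]C`. The steps of one class all share one pattern of changing bonds between the same elements; in this step a carbon-hydrogen bond forms, a hydrogen-nitrogen bond forms, two carbon-hydrogen bonds break, a carbon-carbon single bond becomes a double bond and a carbon-nitrogen double bond becomes a single bond; the members are steps that start from two molecules, taken from a public data set and computed anew. The sorting looks at the changing bonds and at which of them share an atom, at nothing beyond in the molecules; the members hold up to 9 non-hydrogen atoms. The imine `C/[CH:7]=[N:5]\C` carries a methyl group on N5, and its carbon C7 carries a methyl group and one hydrogen. The alkane is propane, `C[CH2:6][CH3:2]`. Its middle carbon C6 bears a methyl group, H6 and a further hydrogen, and its end carbon C2, bonded to C6, bears H2 and two further hydrogens. Two neighbouring carbons of propane each hand one hydrogen to one end of the imine double bond. H6 moves from carbon to carbon: C6-H6 breaks and H6-C7 forms. H2 moves from carbon to nitrogen: C2-H2 breaks and H2-N5 forms. In the same step C6-C2 rises to a double bond and C7-N5 drops to a single bond. At the saddle point the reacting atoms form a ring of six atoms. New on the right are propene, `[CH2:2]=[CH:6]C`, where C6 now bears its methyl group and one hydrogen and C2 is a methylene end, and the secondary amine `C[CH2:7][NH:5]C`, where N5 bears the former H2 and C7 bears the former H6 and a second hydrogen. Gas phase, electronic energies, barriers from the separated molecules; the geometries come from B3LYP-D3(BJ)/def2-SVP. From B3LYP-D3(BJ)/def2-SVP to ωB97M-V/def2-TZVP this step's barrier goes from 43.9 kcal/mol to 52.7 kcal/mol: by +8.8 kcal/mol. Of its class 54 steps are computed alike: for them that move has a median of +9.5 kcal/mol, and eight of ten lie between +8.4 kcal/mol and +11.5 kcal/mol: this step lies inside that span. The rule to carry over to a next step of this class computed alike: barrier at B3LYP-D3(BJ)/def2-SVP plus the class's median gives the barrier at ωB97M-V/def2-TZVP, within 2.0 kcal/mol for eight of ten or more of the steps counted. This step's own barriers, 43.9 kcal/mol at B3LYP-D3(BJ)/def2-SVP and 52.7 kcal/mol at ωB97M-V/def2-TZVP, differ by 8.8 kcal/mol; with the median added the sum reads 53.4 kcal/mol and misses by 0.7 kcal/mol: within the allowance. This step is itself among the 54 steps counted.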